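`CCOc1cccc[n:8]1.C1C[CH:3]([Cl:7])C1`

Two small molecules meet in this case, and much can be read from them as drawn before any energy enters. In one partner, N8 is the nitrogen of a six-membered azine ring; it carries no substituent of its own, one neighbouring ring carbon bears an ethoxy group, and the other neighbouring ring carbon bears only hydrogen. In the other partner, C3 is a member of a four-membered carbon ring; it bears Cl7 and one hydrogen, and a methylene group stands on either side of it. The step as drawn is `CCOc1cccc[n:8]1.C1C[CH:3]([Cl:7])C1>>CCOc1cccc[n+:8]1[CH:3]1CCC1.[Cl-:7]`. As drawn, from left to right, this step is a Menshutkin-type alkylation of an azine at nitrogen by an alkyl halide. On the right-hand side, N8 carries a formal positive charge and is bonded to C3, while Cl7 stands alone as chloride with a formal negative charge. N8-C3 forms and C3-Cl7 breaks; these are the only two bonds that change, and they meet at C3. Both rings remain rings, and the ethoxy group stays on its carbon next to N8.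

Following the step along its path takes a convention for the numbers. What follows is electronic energy at B3LYP-D3(BJ)/ma-def2-SVP (with p functions on hydrogen) in a conductor-like polarizable continuum model of acetonitrile wherever nothing else is named, with each barrier counted from the complex of the two partners; the geometries were optimised in that medium too. The bond orders are of Wiberg's kind, in the IAO basis. The atoms to watch are N8, C3 and Cl7. In the calculation, 4% into the stretch of the path in which the bonds change, the electronic energy at B3LYP-D3(BJ)/ma-def2-SVP (with p functions on hydrogen) in a conductor-like polarizable continuum model of acetonitrile stands at 9.1 kcal/mol above the complex of the two partners; N8-C3 is 2.77 Å long (bond order 0.02), C3-Cl7 is 2.03 Å long (0.81).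

Where does the transition state lie? The transition state lies at 42% of the stretch of the path in which the bonds change. How high is the barrier there? The calculation gives a barrier of 20.6 kcal/mol in electronic energy above the complex of the two partners at B3LYP-D3(BJ)/ma-def2-SVP (with p functions on hydrogen) in a conductor-like polarizable continuum model of acetonitrile. Beside that figure stands a barrier of 28.1 kcal/mol in electronic energy above the complex of the two partners at ωB97M-V/def2-TZVP//B3LYP-D3(BJ)/ma-def2-SVP (with p functions on hydrogen) in a conductor-like polarizable continuum model of acetonitrile. How does the transition state stand between the two ends of the change? Judged by how far the bond changes have come at the transition state, 43% on average (under 40% early, over 60% late), the transition state is central; the per cent of the stretch says where it lies on the way, which is another measure. Which of the two bonds has come further at that point? At the transition state, N8-C3 is less advanced than C3-Cl7. Do the two bonds change together or one after the other? Along the path C3-Cl7 changes before N8-C3. At what place on the stretch has each bond reached the middle of its change? C3-Cl7 is half changed at 34% of the stretch of the path in which the bonds change, and N8-C3 is half changed at 62% of that stretch. The path runs in one stage.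

The same three atoms, N8, C3 and Cl7, now come up again. Here, 98% into the stretch of the path in which the bonds change, the electronic energy at B3LYP-D3(BJ)/ma-def2-SVP (with p functions on hydrogen) in a conductor-like polarizable continuum model of acetonitrile stands at 4.8 kcal/mol below the complex of the two partners; N8-C3 is 1.68 Å long (bond order 0.83), C3-Cl7 is 3.15 Å long (0.02). At 98% of that stretch the path is not yet at its end: the energy there lies 14.2 kcal/mol above the minimum at the product end of the path. The calculation finds a reaction energy in electronic energy between the minima at the two ends of the path at B3LYP-D3(BJ)/ma-def2-SVP (with p functions on hydrogen) in a conductor-like polarizable continuum model of acetonitrile that comes to -19.0 kcal/mol. B3LYP-D3(BJ)/ma-def2-SVP puts this step's reaction energy too low: on the same geometries ωB97M-V/def2-TZVP gives -11.4 kcal/mol.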